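Note to self, start at the reacting atoms in `C/[N:5]=[CH:8]/[CH:7]=[CH:1]\[O:9][C:6](=O)C1CC1>>C[N:5](/[CH:8]=[CH:7]\[CH:1]=[O:9])[C:6](=O)C1CC1`: N5 carries a methyl group and is drawn double-bonded to C8, while C6 is a carbonyl carbon with a cyclopropyl group on it, singly bonded to O9. As drawn, from left to right, this step is a 1,5-shift of an acyl group from oxygen to nitrogen. The left-hand molecule is an imine and an enol ester in one: a chain runs from N5 through C8, C7 and C1 to O9, each of the three carbons bears one hydrogen, and O9 holds the acyl group. Here O9 has two carbon neighbours, C1 and C6, and N5 has two as well, C8 and the methyl carbon. The right-hand molecule, `C[N:5](/[CH:8]=[CH:7]\[CH:1]=[O:9])[C:6](=O)C1CC1`, is an amide: N5 has three carbon neighbours, namely the methyl carbon, C8 and C6, and the chain ends in an aldehyde whose oxygen is O9. N5-C6 forms and O9-C6 breaks. Along the chain, C8-C7 rises to a double bond and C1-O9 rises to a double bond, while N5-C8 drops to a single bond and C7-C1 drops to a single bond. C1 is an alkene carbon on the left and the aldehyde carbon on the right; C8 is the imine carbon on the left and an alkene carbon on the right. One set of geometries, optimised at B3LYP-D3(BJ)/def2-SVP, serves both levels; electronic energies in the gas phase are used throughout; reaction energies are differences between the reactant and the product, each at its lowest located minimum. At B3LYP/def2-SVP this step's reaction energy is -5.6 kcal/mol; at B3LYP-D3(BJ)/def2-SVP it is -8.3 kcal/mol: the reaction energy shifts by -2.7 kcal/mol. In this class, with 156 steps counted, the shift has a median of -2.9 kcal/mol, eight of ten from -5.6 kcal/mol to -1.0 kcal/mol; among those counted, this step lies inside that span. For a further step of this class, the estimate of the reaction energy at B3LYP-D3(BJ)/def2-SVP is the value at B3LYP/def2-SVP less 2.9 kcal/mol, allowing 2.7 kcal/mol, as far as that span reaches from the median; such a margin covers the move from one level to the other and says nothing of the error left at the second. On this step: -5.6 kcal/mol less 2.9 kcal/mol gives -8.5 kcal/mol; at B3LYP-D3(BJ)/def2-SVP the calculation gives -8.3 kcal/mol, a gap of 0.2 kcal/mol, inside the margin.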